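The forecaster could see the drawn structures, the list of bonds that change, and the method that was to be used; it could see no geometry of the saddle point and no energy. The step is `C[CH:2]([NH:4]O)[CH2:8][C:5]#N>>C[CH:2]=[CH2:8].N#[C:5][NH:4]O`. In the reactant `C[CH:2]([CH2:8][C:5]#N)[NH:4]O`, C2 carries a methyl group, the hydroxylamino nitrogen N4 and the methylene carbon C8, and C8 carries the cyano carbon C5. In the products N4 sits on C5, in `N#[C:5][NH:4]O`, and C2 and C8 are the two alkene carbons of `[CH2:8]=[CH:2]C`. Between the two pictures N4-C5 forms, C8-C5 breaks and C2-N4 breaks. The four reacting atoms make a four-membered ring at the transition state.

The forecaster reasoned that a four-centre exchange of this kind should be costly, because the new bond would have to form in the same plane where two old bonds give way and the orbital overlap would be poor. It reasoned that the lone pair on N4 could attack the cyano carbon, and that this pairing should make the step possible at all. It expected help from the methyl group on C2 and from the alkene and the nitrogen-substituted nitrile that would result. The forecaster argued that no proton transfer would ease the exchange, so it expected a barrier on the expensive side. On geometry, the forecaster thought that the attack of N4 on C5 would run ahead, so it expected that contact to be fairly short and C8-C5 to be stretched. It pictured every bonding change as roughly equally advanced, and it expected a central transition state.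

Now the geometry of the saddle point. The calculation gives 1.50 Å for N4-C5 and 1.71 Å for C8-C5 and 2.13 Å for C2-N4 at the transition state. How much bonding is left at those distances is a matter of bond orders, and by bond order is meant the Wiberg bond order in the IAO basis, by charge the IAO charge, at B3LYP-D3(BJ)/def2-SVP on the data set's geometries. The calculation gives a bond order of 0.87 for N4-C5 at the transition state and a bond order of 0.66 for C8-C5. On the two breaking bonds: the bond order of C2-N4 at the transition state, 0.38, is smaller than that of C8-C5, 0.66. The bond between the future alkene carbons shows a bond order of 1.23 for C2-C8 at the transition state. On how far each bond has come: N4-C5 stands at 73% of its change in bond order, C8-C5 stands at 37% of its change in bond order, and C2-N4 stands at 62% of its change in bond order. The bonding changes are thus less evenly advanced than the forecaster pictured. Over the whole ring, on average the three forming and breaking bonds stand at 58% of their change in bond order.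

The next question is what this four-membered ring costs. A word on conventions: unless something else is named, an energy here is an electronic energy at B3LYP-D3/TZVP in the gas phase, and a barrier is counted from the reactant as the data set optimised it on its own. The RGD1 data set gives the energies, at B3LYP-D3/TZVP; ours, on the set's geometries, are the bond orders and charges, at B3LYP-D3(BJ)/def2-SVP; the set assigned the saddle point to this reaction with a trained classifier, and it reports no path followed from it at a DFT level. For the climb the calculation gives a barrier of 74.5 kcal/mol in electronic energy at B3LYP-D3/TZVP in the gas phase (above the reactant as the data set optimised it on its own). For the balance between the two sides it gives a reaction energy of 32.6 kcal/mol in electronic energy at B3LYP-D3/TZVP in the gas phase (between the molecules of the two sides, each as the data set optimised it on its own). For the way back it gives a reverse barrier of 41.9 kcal/mol in electronic energy at B3LYP-D3/TZVP in the gas phase (above the separate products, each as the data set optimised it on its own).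

That leaves the verdicts, item by item. On the barrier: the blind forecast of 60.0 kcal/mol for the barrier in electronic energy at B3LYP-D3/TZVP in the gas phase (above the reactant as the data set optimised it on its own) came out 14.5 kcal/mol too low. On the new bond from nitrogen to the cyano carbon: the blind forecast of 1.85 Å for N4-C5 at the transition state came out 0.35 Å too long. On the breaking carbon-carbon bond: the forecast of 2.05 Å for C8-C5 came out 0.34 Å too long. On the position of the saddle point: the blind forecast that the transition state would be central holds: the transition state is central.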